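Look first at what sits on the reacting atoms in `C[N+:1](=[CH2:4])[CH2-:8].Fc1ccccc1[C:7]#[CH:6]>>C[N:1]1[CH2:4][CH:6]=[C:7](c2ccccc2F)[CH2:8]1`. As drawn, N1 carries a methyl group and a positive charge. Its two neighbours, C4 and C8, are bare carbon ends, and C8 bears the negative charge. On the other side, C6 carries one hydrogen, and C7 carries the fluorophenyl ring, with its fluorine on the ring position next to the point of attachment.

The step drawn here, read from left to right, is a 1,3-dipolar cycloaddition of an azomethine ylide to an alkyne.

Partner A is `[CH2:4]=[N+:1]([CH2-:8])C`, which bears N1, C4 and C8, and partner B is `[CH:6]#[C:7]c1ccccc1F`, which bears C6 and C7.

Which bonds have to change? C4-C6 forms and C8-C7 forms, so a ring of five atoms closes through N1, C4, C6, C7 and C8. C4-N1 drops to a single bond, and C6-C7, a triple bond in the drawing on the left, is a double bond in the product.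

What would you expect from these structures alone? The forecaster reasoned that C4 and C8 were equivalent and that the alkyne would decide between the two new bonds. It reasoned that C6 was the more accessible carbon and carried the larger frontier coefficient. It thought C8 would come in on the side of the fluorophenyl ring. The forecaster expected C4-C6 to be further along than C8-C7 at the transition state, and it expected C4-C6 to be the shorter of the two. The forecaster judged partner A extremely reactive, and it expected a low barrier above the separated molecules.

Now go to the saddle point. How long are the two forming bonds there? The optimised structure has C4-C6 at 2.46 Å and C8-C7 at 2.67 Å at the transition state.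

The forecast of 2.22 Å for C4-C6 turned out 0.24 Å too short.

The forecast of 2.50 Å for C8-C7 turned out 0.17 Å too short.

Further on, the path reaches C4-C6 at 1.50 Å at the product end of the path and C8-C7 at 1.52 Å.

How far has each bond come? You need one definition for that: charges are IAO charges and bond orders are Wiberg bond orders in the IAO basis, at B3LYP-D3(BJ)/def2-SVP. The saddle point carries a C4-C6 bond order of 0.21 at the transition state and a C8-C7 bond order of 0.14. C4-C6 has covered 17% of the way to its product bond order, and C8-C7 has covered 11% of the way to its product bond order.

On the sequence of these two bonds, the blind forecast that C4-C6 would be further along than C8-C7 at the transition state has the numbers leaning in its favour: they put C4-C6 ahead, though not by enough on every measure for a firm call.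

And the bonds that were already there? The same structure has a C4-N1 bond order of 1.33 at the transition state, an N1-C8 bond order of 1.39 and a C6-C7 bond order of 2.61. So where on the path are you? The saddle point is early, and along the path the bonds change in one stage.

Which partner gives electrons? Partner A has given up 0.17 e of charge at the transition state, and partner B has taken up 0.17 e of charge at the transition state. Among the frontier orbitals, the gap from the HOMO of partner A to the LUMO of partner B at B3LYP-D3(BJ)/def2-SVP, 2.9 eV, is smaller than the gap from the HOMO of partner B to the LUMO of partner A at B3LYP-D3(BJ)/def2-SVP, 6.6 eV.

For the energies that come next, unless something else is named, barriers are counted from the separated molecules and given in electronic energy, in the gas phase, at ωB97M-V/def2-TZVP//B3LYP-D3(BJ)/def2-SVP. What does it cost to bend each partner into shape? The bill opens with an electronic distortion energy of partner A of 3.2 kcal/mol at B3LYP-D3(BJ)/def2-SVP in the gas phase. Next comes an electronic distortion energy of partner B of 4.2 kcal/mol at B3LYP-D3(BJ)/def2-SVP in the gas phase. Against these stands an electronic interaction energy of -13.3 kcal/mol between the two distorted partners at the transition state at B3LYP-D3(BJ)/def2-SVP in the gas phase.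

So how high is the barrier? The calculation gives a -2.3 kcal/mol barrier above the separated molecules, in electronic energy at ωB97M-V/def2-TZVP//B3LYP-D3(BJ)/def2-SVP in the gas phase. Beside it stands a 2.9 kcal/mol barrier above the complex of the two partners, in electronic energy at ωB97M-V/def2-TZVP//B3LYP-D3(BJ)/def2-SVP in the gas phase.

Counted from the separated molecules this barrier is negative: the two first bind to a complex 5.2 kcal/mol below them, and the saddle point still lies below where they started.

The blind forecast of 7.0 kcal/mol for the barrier in electronic energy above the separated molecules at ωB97M-V/def2-TZVP//B3LYP-D3(BJ)/def2-SVP in the gas phase turned out 9.3 kcal/mol too high.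

And where does the step end? Its end point comes with a -88.3 kcal/mol reaction energy between the separate, relaxed molecules of the two sides, in electronic energy at ωB97M-V/def2-TZVP//B3LYP-D3(BJ)/def2-SVP in the gas phase.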